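`C[C:5](=[O:4])[O:7][C@@H:9](C(=O)C(F)(F)F)[CH3:6]`

Bonds to make and break, by label: H6-O4 is the one to make, H6-C6 and C9-O7 are the two to break, all in this reaction: `C[C:5](=[O:4])[O:7][C@@H:9](C(=O)C(F)(F)F)[CH3:6]>>C[C:5]([OH:4])=[O:7].O=C(C(F)(F)F)[CH:9]=[CH2:6]`. As drawn, from left to right, this step is an ester pyrolysis (syn elimination of an acid from a carboxylic or carbonic ester). The left side is a single molecule, `C[C:5](=[O:4])[O:7][C@H:9]([CH3:6])C(=O)C(F)(F)F`, an acetate ester. On C5 it has O4 as its carbonyl oxygen and O7 as its single-bonded oxygen, and O7 leads on to C9. C9 is a stereocentre and carries a trifluoroacetyl group, a ketone carbonyl joined to a trifluoromethyl group. C6 is the methyl carbon on C9, and H6 is one of its three hydrogens. The right side has two molecules: acetic acid, `C[C:5](=[O:7])[OH:4]`, and the vinyl ketone `[CH2:6]=[CH:9]C(=O)C(F)(F)F`, with C6 as its terminal methylene carbon. The former H6 now sits on O4, the hydroxyl oxygen of the acid. The two oxygens on C5 swap roles: C5-O4 drops to a single bond and O7-C5 rises to a double bond, with O7 as the carbonyl oxygen of the acid. C6-C9 rises to a double bond, the alkene of the ketone, and C9 is a stereocentre no longer. The six atoms H6, O4, C5, O7, C9 and C6 form the ring at the transition state. Both reaction energies are differences between the separate, relaxed molecules of the two sides, product side less reactant side; geometries, harmonic frequencies and energies are all computed at B3LYP-D3(BJ)/def2-SVP in the gas phase; throughout this class one molecule becomes two; free energies are for ideal gases at 298.15 K, each species at 1 atm. The correction of this step is -15.2 kcal/mol: its reaction energy is 18.4 kcal/mol in electronic energy and 3.2 kcal/mol in free energy. One molecule ends as two, so vibration has turned into free motion: the entropy term alone comes to -13.3 kcal/mol; the remaining -1.9 kcal/mol of the correction comes from zero-point energy and thermal enthalpy. Whatever the class, over 8,144 computed steps in which one molecule becomes two, the largest with 24 non-hydrogen atoms, the corrections centre on a median of -15.1 kcal/mol, with four in five between -17.1 kcal/mol and -13.3 kcal/mol; for a similar step of a class not counted here: take 15.1 kcal/mol off its electronic reaction energy; margin 2.0 kcal/mol. The margin is too narrow for some kinds of splitting, though, which take off about 18 kcal/mol. For the 226 steps counted in this class alone the correction has a median of -14.9 kcal/mol and spans -15.9 kcal/mol to -14.0 kcal/mol in four cases of five; the step told here stands inside that range. The class's rule gives a further step's reaction energy in free energy as its electronic reaction energy less 14.9 kcal/mol, give or take 1.0 kcal/mol, that range's farthest reach from its median; the two margins come from how far the corrections scatter; the error of the level itself is in neither. This step by the coarser rule: 3.3 kcal/mol, against 3.2 kcal/mol from the calculation, a gap of 0.1 kcal/mol, inside that rule's margin of 2.0 kcal/mol. The class's rule, worked likewise: 18.4 kcal/mol less 14.9 kcal/mol gives 3.5 kcal/mol, 0.3 kcal/mol from the computed 3.2 kcal/mol, inside the class's margin of 1.0 kcal/mol; of the two the rule by the count of molecules lands nearer.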